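The forecaster's first thought was to ask what leaves and what stays behind. The step runs `O=[S:4]1(=O)[CH2:8][C:6](Br)=[CH:3][C@@H:9]1c1ccccc1>>O=[S:4]=O.Br[C:6](=[CH2:8])/[CH:3]=[CH:9]/c1ccccc1`. The step drawn here, read from left to right, is a cheletropic loss of sulfur dioxide from a 3-sulfolene to a diene. Read off the drawing, the ring holds five atoms: S4, C8, C6, C3 and C9. C9 bears the phenyl group, C6 bears the bromine, and C8 is a methylene end. The bonds C8-S4 and C9-S4 break. C6-C3 drops to a single bond, and C8-C6 and C3-C9 rise to double bonds.

What has to be known, then? How the two breaking bonds share the work, how high the climb is, and where on the path the saddle point sits. The forecaster reasoned that both bonds would break in one motion. Would they stretch equally? The forecaster argued that they should differ. The forecaster reasoned that radical-like character at C9 would spread into the phenyl ring, so C9-S4 should stretch further. It reasoned that C8-S4 would stretch less at the plain methylene end. The forecaster argued that two strong bonds would be partly broken before the new conjugation was in place. It expected the phenyl group to make the climb somewhat cheaper than in the unsubstituted case. It guessed a value for the barrier from this balance. It pictured both bonds stretched past a normal carbon-sulfur bond and short of complete separation. The forecaster concluded that the transition state would lie in the central region of the path.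

Each of these claims needs a number, and the height comes first. For the energies that follow, the level is ωB97M-V/def2-TZVP//B3LYP-D3(BJ)/def2-SVP in the gas phase and the energies are given in free energy (low modes after Grimme, 1 atm), unless something else is named; a barrier is counted from the reactant at its lowest located minimum. A sceptic asks how much the height depends on the method. On the geometries optimised at B3LYP-D3(BJ)/def2-SVP, the saddle point's and those of the minima on both sides, the barrier in free energy (low modes after Grimme, 1 atm) above the reactant at its lowest located minimum in the gas phase comes to 13.4 kcal/mol at B3LYP-D3(BJ)/def2-SVP, 16.8 kcal/mol at B3LYP-D3(BJ)/def2-TZVP, 23.3 kcal/mol at M06-2X/6-31G(d), 26.0 kcal/mol at ωB97X-D/def2-TZVP and 27.0 kcal/mol at ωB97M-V/def2-TZVP. The blind forecast of 29.0 kcal/mol for the barrier in free energy (low modes after Grimme, 1 atm) above the reactant at its lowest located minimum at ωB97M-V/def2-TZVP//B3LYP-D3(BJ)/def2-SVP in the gas phase lies 2.0 kcal/mol over the calculated value and counts as a hit.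

Does a continuum medium move that height? Going from the gas phase to the SMD (solvation model based on density) continuum model of acetonitrile at B3LYP-D3(BJ)/def2-SVP, in electronic energy, moves the barrier, counted from the reactant at its lowest located minimum, by 0.1 kcal/mol, which counts as about the same. With the second medium, going from the gas phase to the SMD (solvation model based on density) continuum model of toluene at B3LYP-D3(BJ)/def2-SVP, in electronic energy, moves the barrier, counted from the reactant at its lowest located minimum, by 0.3 kcal/mol, which counts as about the same. What does the whole step yield once the molecules stand apart? Its balance comes to a -3.9 kcal/mol reaction energy in free energy (low modes after Grimme, 1 atm) between the separate, relaxed molecules of the two sides at ωB97M-V/def2-TZVP//B3LYP-D3(BJ)/def2-SVP in the gas phase.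

How many stages does the path have? The path runs in one stage, and its saddle point carries a single imaginary frequency of 224i cm-1.

Now the two lengths, one bond at a time. The optimised structures place C8-S4 at 1.85 Å at the reactant end of the path and C8-S4 at 2.12 Å at the transition state. The forecast of 2.30 Å for C8-S4 is 0.18 Å longer than the calculated value. The second bond needs the same check. Here the calculation has C9-S4 at 1.88 Å at the reactant end of the path and C9-S4 at 2.47 Å at the transition state. The forecast of 2.60 Å for C9-S4 is 0.13 Å longer than the calculated value and counts as a hit. Set side by side, C8-S4 at the transition state, 2.12 Å, is shorter than C9-S4, 2.47 Å.

A length is one measure of a bond, and the next measure has to be defined before it is used. Here by bond order is meant the Wiberg bond order in the IAO basis, by charge the IAO charge, at B3LYP-D3(BJ)/def2-SVP. The bond order of C9-S4 at the transition state, 0.26, is smaller than that of C8-S4, 0.46. The carbon chain between the two ends has to answer too: the saddle point shows a C8-C6 bond order of 1.27 at the transition state, a C3-C9 bond order of 1.33 and a C6-C3 bond order of 1.51.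

Where does the electron count shift? Each atom needs its value at both points. Sulfur shows S4 with a charge of 1.89 e at the reactant end of the path and S4 with a charge of 1.52 e at the transition state. At the phenyl end the calculation has C9 with a charge of -0.28 e at the reactant end of the path and C9 with a charge of -0.14 e at the transition state. At the methylene end stand C8 with a charge of -0.44 e at the reactant end of the path and C8 with a charge of -0.37 e at the transition state.

Which bond carries the motion across the saddle point? In the calculation, C8-S4 makes up 63% of the stretching of the two breaking bonds in the imaginary mode, and C9-S4 makes up 37% of the stretching of the two breaking bonds in the imaginary mode.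

One question remains: where does the saddle point stand along the path? The answer rests on the progress of each bond. C8-S4 has made 39% of its change in bond order at the transition state, and C9-S4 has made 63% of its change in bond order. At the transition state, C9-S4 is further along than C8-S4. For the pair, the two breaking bonds have made 51% of their change in bond order on average at the transition state. The blind forecast that the transition state would be central holds: this is a central transition state.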